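Start at the reactant end, with both partners still whole. One is the diazo compound `COC(=O)[C:1](C#N)=[N+:5]=[N-:9]`. Its carbon C1 carries a methyl ester group and a cyano group, and it is drawn with a double bond to N5, which is in turn drawn with a double bond to the terminal nitrogen N9. The other partner is methyl vinyl ether, `CO[CH:4]=[CH2:7]`, where C4 bears the methoxy group and C7 is the plain methylene end. The product is `COC(=O)[C@:1]1(C#N)[N:5]=[N:9][C@H:4](OC)[CH2:7]1`, a ring of five atoms made up of C1, N5, N9, C4 and C7.

Reading the two drawings side by side tells which bonds have work to do. C1-C7 forms. N9-C4 forms. C1-N5 drops to a single bond, and C7-C4 drops to a single bond as well. In the product the methoxy carbon is attached to nitrogen and the methylene carbon to the carbon that holds the ester and the cyano group.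

That leaves the questions a drawing cannot settle. How high is the climb? Where on the path does the top lie? How do the two new bonds stand at each place along the way?

Two conventions are needed for the walk. For the energies, barriers are counted from the complex of the two partners; unless something else is named they are given in electronic energy, in the gas phase, at B3LYP-D3(BJ)/def2-SVP. For the bonding, charges are IAO charges and bond orders are Wiberg bond orders in the IAO basis.

Now move along the path and watch the two gaps that have to close, the one from C1 to C7 and the one from N9 to C4. On the way up, at 25% of the stretch of the path in which the bonds change the electronic energy at B3LYP-D3(BJ)/def2-SVP in the gas phase is 22.0 kcal/mol above the complex of the two partners, with C1-C7 at 2.34 Å (bond order 0.19), N9-C4 at 2.35 Å (0.19).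

The next thing to ask is where the top is. According to the calculation, the transition state lies at 40% of the stretch of the path in which the bonds change, and judged by how far the bond changes have come, the transition state is early. The energy at that top is a barrier in electronic energy above the complex of the two partners at B3LYP-D3(BJ)/def2-SVP in the gas phase that comes to 24.7 kcal/mol. A second treatment on the same geometries gives a barrier in electronic energy above the complex of the two partners at ωB97M-V/def2-TZVP//B3LYP-D3(BJ)/def2-SVP in the gas phase that comes to 27.5 kcal/mol.

How do the two new bonds pace themselves through the middle of the path? For the carbon-carbon bond, C1-C7 reaches half of its change at 47% of the stretch of the path in which the bonds change. For the nitrogen-carbon bond, N9-C4 reaches half of its change at 50% of that stretch. On the question of any resting place between them, the path runs in one stage.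

What remains is the product side, where the five ring atoms are settling into their final distances. Look again at the same two contacts and at the energy that is left there: at 74% of the stretch of the path in which the bonds change the electronic energy at B3LYP-D3(BJ)/def2-SVP in the gas phase is 7.9 kcal/mol above the complex of the two partners, with C1-C7 at 1.75 Å (bond order 0.84), N9-C4 at 1.91 Å (0.69).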